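`NC(=O)C[C@@H:5]1[O:8][CH2:7]1`

Let me take the bonds one at a time. C7-H5 forms. C5-H5 breaks. C5-C7 breaks. That is the whole list of bonds made and cut, and I read it straight off the drawing.

The reactant is `NC(=O)C[C@@H:5]1[O:8][CH2:7]1`. It holds an epoxide ring of three atoms, namely C5, O8 and C7. C5 carries H5 and the methylene group that links it to the amide. C7 is the methylene corner of the epoxide.

Now I move the atoms. H5 leaves C5 and lands on C7. C7 then counts three hydrogens, so it is a methyl group. The ring carbon-carbon bond is gone, so the ring is open. O8 stays between the two carbons.

The product is `NC(=O)C[C-:5]=[O+:8][CH3:7]`. The drawing puts a negative formal charge on C5 and a positive one on O8. C5-O8 rises to a double bond. The amide and its methylene group are untouched on both sides of the arrow.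

At the saddle point, three of the four named atoms form a ring, and a bond that changes lies outside it. I note that and go on.

Now the energies. I need a convention before any number: the level is B3LYP-D3(BJ)/def2-SVP in the gas phase and the energies are given in electronic energy, unless something else is named; a barrier is counted from the minimum at the reactant end of the path.

How high is the saddle point above the epoxide? At the geometry's own level I get a barrier in electronic energy above the minimum at the reactant end of the path at B3LYP-D3(BJ)/def2-SVP in the gas phase that comes to 75.7 kcal/mol. Where does the product end lie? The same calculation yields a reaction energy in electronic energy between the minima at the two ends of the path at B3LYP-D3(BJ)/def2-SVP in the gas phase that comes to 39.3 kcal/mol.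

These geometries, the saddle point and the minima on both sides, now stay fixed. Every other level is a single point on them. What does each one give for this step?

I begin with the level whose name is the same apart from the dispersion term. For the climb it has a barrier in electronic energy above the minimum at the reactant end of the path at B3LYP/def2-SVP//B3LYP-D3(BJ)/def2-SVP in the gas phase that comes to 76.0 kcal/mol. As for the difference, set against B3LYP-D3(BJ)/def2-SVP, B3LYP/def2-SVP//B3LYP-D3(BJ)/def2-SVP moves the barrier, counted from the minimum at the reactant end of the path, by 0.3 kcal/mol, which counts as about the same, both in electronic energy in the gas phase. Between the two ends it has a reaction energy in electronic energy between the minima at the two ends of the path at B3LYP/def2-SVP//B3LYP-D3(BJ)/def2-SVP in the gas phase that comes to 39.4 kcal/mol.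

Next, another functional and another basis set. The single points return a barrier in electronic energy above the minimum at the reactant end of the path at M06-2X/def2-TZVP//B3LYP-D3(BJ)/def2-SVP in the gas phase that comes to 75.3 kcal/mol. In the comparison, set against B3LYP-D3(BJ)/def2-SVP, M06-2X/def2-TZVP//B3LYP-D3(BJ)/def2-SVP moves the barrier, counted from the minimum at the reactant end of the path, by 0.4 kcal/mol, which counts as about the same, both in electronic energy in the gas phase. For the two ends I find a reaction energy in electronic energy between the minima at the two ends of the path at M06-2X/def2-TZVP//B3LYP-D3(BJ)/def2-SVP in the gas phase that comes to 42.3 kcal/mol.

One level is left. For the two ends it comes with a reaction energy in electronic energy between the minima at the two ends of the path at ωB97M-V/def2-TZVP//B3LYP-D3(BJ)/def2-SVP in the gas phase that comes to 40.1 kcal/mol. For the climb I note a barrier in electronic energy above the minimum at the reactant end of the path at ωB97M-V/def2-TZVP//B3LYP-D3(BJ)/def2-SVP in the gas phase that comes to 73.9 kcal/mol. Set against B3LYP-D3(BJ)/def2-SVP, ωB97M-V/def2-TZVP//B3LYP-D3(BJ)/def2-SVP lowers the barrier, counted from the minimum at the reactant end of the path, by 1.8 kcal/mol, both in electronic energy in the gas phase.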